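Before any number, look at what is drawn. One member is `CS(=O)(=O)[N:2]=[N+:7]=[N-:6].COB(OC)[C:1]#[CH:5]>>COB(OC)[c:1]1[n:6][n:7][n:2](S(C)(=O)=O)[cH:5]1` and the other is `CS(=O)(=O)[N:2]=[N+:7]=[N-:6].COC[C:1]#[CH:5]>>COC[c:1]1[n:6][n:7][n:2](S(C)(=O)=O)[cH:5]1`. Both start from the same azide, `CS(=O)(=O)[N:2]=[N+:7]=[N-:6]`, with a methylsulfonyl group on N2. The alkyne differs in one group only: C1 bears dimethoxyboryl in one member and methoxymethyl in the other, and C5 bears hydrogen in both. Two bonds form, N2-C5 and N6-C1, and a ring of five atoms closes. The varied group therefore stands directly on an atom that gains a bond.

What has to be known? Does the exchange on C1 touch the barrier at all? Does it reach only the bond at C1, or also the one at C5? Do the two new bonds stay in balance?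

Any energy needs a convention, and here unless something else is named, an energy here is an electronic energy at ωB97M-V/def2-TZVP on geometries from B3LYP-D3(BJ)/def2-SVP in the gas phase and a barrier is counted from the separated molecules. With that settled, the barrier can be compared: from the dimethoxyboryl member to the methoxymethyl member the barrier in electronic energy above the separated molecules at ωB97M-V/def2-TZVP//B3LYP-D3(BJ)/def2-SVP in the gas phase goes up by 1.1 kcal/mol, from 17.4 kcal/mol to 18.5 kcal/mol.

A barrier alone leaves the geometry open. The exchanged group stands on C1, and the bond to ask about next is N6-C1. How long is it in each saddle-point structure? N6-C1 at the transition state of the methoxymethyl member, 2.19 Å, is shorter than that bond at the transition state of the dimethoxyboryl member, 2.25 Å. C5 carries the same hydrogen in both members, yet has N2-C5 stayed put? N2-C5 at the transition state of the dimethoxyboryl member, 2.08 Å, is shorter than that bond at the transition state of the methoxymethyl member, 2.18 Å.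

Next, the two distances within each structure need setting against each other. N2-C5 at the transition state of the dimethoxyboryl member, 2.08 Å, is shorter than N6-C1, 2.25 Å. In the other member, N2-C5 at the transition state of the methoxymethyl member, 2.18 Å, and N6-C1, 2.19 Å, are about the same.

Bond orders are the next check, and the bond orders are of Wiberg's kind, in the IAO basis, at B3LYP-D3(BJ)/def2-SVP. How far have the new bonds come? The mean share of their change in bond order that the two forming bonds have made at the transition state of the dimethoxyboryl member, 24%, and that at the transition state of the methoxymethyl member, 22%, are about the same. Is either bond further along within a member? N2-C5 and N6-C1 are about equally far along at the transition state of the dimethoxyboryl member, and at the transition state of the methoxymethyl member, N6-C1 and N2-C5 are about equally far along. Where on the path do these structures stand? The transition state is early in both members. How evenly do the bonds change, put as one figure? The synchronicity at the transition state of the methoxymethyl member, 1.00, is larger than that at the transition state of the dimethoxyboryl member, 0.93.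

Where does the step end? The reaction energy in electronic energy between the separate, relaxed molecules of the two sides at ωB97M-V/def2-TZVP//B3LYP-D3(BJ)/def2-SVP in the gas phase for the dimethoxyboryl member, -63.6 kcal/mol, is higher than that for the methoxymethyl member, -67.3 kcal/mol.

One question remains for this pair. Does the N6-C1 distance at the transition state go along with the barrier here?

In this pair the lower barrier in electronic energy above the separated molecules at ωB97M-V/def2-TZVP//B3LYP-D3(BJ)/def2-SVP in the gas phase goes with the longer N6-C1 distance at the transition state.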